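Draw the two reactions side by side and the reacting end looks identical. `C1C[N+:1]([O-:3])=[CH:5]C1.COC(=O)CC[C:6]#[CH:7]>>COC(=O)CC[C:6]1=[CH:7][C@H:5]2CCC[N:1]2[O:3]1` joins the ring `[O-][N+]1=CCCC1` to the alkyne `C#CCCC(=O)OC`, and `C1C[N+:1]([O-:3])=[CH:5]C1.CCOC[C:6]#[CH:7]>>CCOC[C:6]1=[CH:7][C@H:5]2CCC[N:1]2[O:3]1` joins the same ring to the alkyne `[CH:7]#[C:6]COCC`. In both, O3 is the oxygen on N1, C5 is the ring carbon double-bonded to N1, C7 is the terminal alkyne carbon, and C6 is the inner alkyne carbon that carries the chain. Two bonds form, C5-C7 and O3-C6. C5-N1 drops to a single bond, and C7-C6 is drawn triple on the left and double on the right. The product has two five-membered rings sharing a carbon-nitrogen bond.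

The atoms that gain bonds carry the same neighbours in both members, right down to a methylene group on C6. The change sits beyond that methylene. In the ethoxy member an ether oxygen stands on it, carrying an ethyl group; in the (methoxycarbonyl)methyl member a second methylene stands on it and carries the methyl ester. So the varied group stands one atom removed from C6, on no bond that changes.

The forecaster reasoned that neither group was conjugated with the triple bond. The forecaster expected the closer ether oxygen and the stronger pull of the ester group to cancel. The forecaster expected the two barriers to come out about the same, with the ethoxy member very slightly the lower.

Unless the sentence names something else, read every energy as electronic energy at ωB97M-V/def2-TZVP on geometries from B3LYP-D3(BJ)/def2-SVP in the gas phase and every barrier as measured from the separated molecules. The blind forecast that the two barriers would come out about the same does not hold: the barrier in electronic energy above the separated molecules at ωB97M-V/def2-TZVP//B3LYP-D3(BJ)/def2-SVP in the gas phase for the (methoxycarbonyl)methyl member, 10.4 kcal/mol, is lower than that for the ethoxy member, 12.1 kcal/mol. On the size of the gap, the blind forecast of 0.5 kcal/mol for the gap between the two barriers in electronic energy above the separated molecules at ωB97M-V/def2-TZVP//B3LYP-D3(BJ)/def2-SVP in the gas phase came out 1.2 kcal/mol too small. In the calculation, the barrier in electronic energy above the separated molecules at ωB97M-V/def2-TZVP//B3LYP-D3(BJ)/def2-SVP in the gas phase of the ethoxy member lies 1.7 kcal/mol above that of the (methoxycarbonyl)methyl member.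

Now the transition states. By bond order is meant the Wiberg bond order in the IAO basis, by charge the IAO charge, at B3LYP-D3(BJ)/def2-SVP. The chain stands on C6. The bond to ask about is then O3-C6, with C5-C7 as its partner. The charges on C5, O3, C7 and C6 belong to the same question. In both members the reacting atoms form a ring of five atoms at the transition state. The transition state is early in both members. For those two new bonds and those four atoms, the two members are about the same in the share of its change in bond order that C5-C7 has made, the share of its change in bond order that O3-C6 has made, the charge on C5, the charge on O3, the charge on C7 and the charge on C6, all at the transition state.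

At the end of the step, with the new ring closed, the reaction energy in electronic energy between the separate, relaxed molecules of the two sides at ωB97M-V/def2-TZVP//B3LYP-D3(BJ)/def2-SVP in the gas phase for the (methoxycarbonyl)methyl member, -52.6 kcal/mol, is lower than that for the ethoxy member, -50.9 kcal/mol. A last pair of barriers ends the comparison: the barrier in electronic energy above the separated molecules at B3LYP-D3(BJ)/def2-SVP in the gas phase for the (methoxycarbonyl)methyl member, 3.9 kcal/mol, is lower than that for the ethoxy member, 7.1 kcal/mol.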